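When people quote "the barrier" of this step, which number do they mean?

Take the bonds that have to change in `O=[N+]([O-])c1ccc([C:3](=[S:8])[O:4][c:1]2ccccc2)cc1>>O=[N+]([O-])c1ccc([C:3]([S:8][c:1]2ccccc2)=[O:4])cc1`: C1-S8 forms and C1-O4 breaks. The step drawn here, read from left to right, is a 1,3 shift of an aryl group from oxygen to sulfur in O-aryl thiono compounds. Now read the two sides atom by atom. On the left, the phenyl ring is bonded through C1 to O4, O4 is joined to C3, and C3 carries S8 as a double bond, along with the ring that bears the nitro group. On the right, the same phenyl ring is bonded through C1 to S8, and O4 is the doubly bonded atom on C3. So the ring carbon changes partner, and C3 changes its double bond as well: O4-C3 rises to a double bond and C3-S8 drops to a single bond. The ring with the nitro group is drawn alike on both sides.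

These drawings leave three questions open. How high is the saddle point that joins the two sides? Does that height stay the same number when the energy of the same structures is evaluated another way? And where does the step end, compared with where it began?

A number needs a convention beside it, so we fix one. For everything below, energies are given in electronic energy at ωB97M-V/def2-TZVP//B3LYP-D3(BJ)/def2-SVP in the gas phase and a barrier is counted from the reactant at its lowest located minimum, unless something else is named. For this saddle point the calculation gives a barrier of 44.1 kcal/mol at ωB97M-V/def2-TZVP//B3LYP-D3(BJ)/def2-SVP in the gas phase, in electronic energy, above the reactant at its lowest located minimum.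

Now keep the structures as they are and change only the method that evaluates their energy. One set of structures, the saddle point and the minima on both sides as optimised at B3LYP-D3(BJ)/def2-SVP, gives a barrier in electronic energy above the reactant at its lowest located minimum in the gas phase of 42.7 kcal/mol at B3LYP-D3(BJ)/def2-SVP, 47.0 kcal/mol at ωB97X-D/def2-SVP, 44.5 kcal/mol at ωB97X-D/def2-TZVP and 44.1 kcal/mol at ωB97M-V/def2-TZVP. Take the level that produced the geometries as the reference point. Going from B3LYP-D3(BJ)/def2-SVP to ωB97X-D/def2-SVP//B3LYP-D3(BJ)/def2-SVP, in electronic energy in the gas phase, raises the barrier, counted from the reactant at its lowest located minimum, by 4.3 kcal/mol. With the same reference, going from B3LYP-D3(BJ)/def2-SVP to ωB97X-D/def2-TZVP//B3LYP-D3(BJ)/def2-SVP, in electronic energy in the gas phase, raises the barrier, counted from the reactant at its lowest located minimum, by 1.8 kcal/mol. Each of these numbers belongs to one and the same saddle point, and each is quoted with its level beside it.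

That leaves the product side of the path, where S8 is bonded to the phenyl ring and O4 is the doubly bonded atom on C3. The step has a reaction energy of -8.8 kcal/mol at B3LYP-D3(BJ)/def2-SVP in the gas phase, in electronic energy, between the minima at the two ends of the path. It ends with a reaction energy of -10.8 kcal/mol at ωB97M-V/def2-TZVP//B3LYP-D3(BJ)/def2-SVP in the gas phase, in electronic energy, between the minima at the two ends of the path.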